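`C1CO[B:2]([CH2:1][C:5]#[C:3]C2CC2)O1.FC(F)[CH:9]=[O:4]`

Student: When this boron compound meets the aldehyde, which bonds change, and how high is the barrier?

Tutor: Begin with the ring of six atoms in which the bonds change, B2, C1, C5, C3, C9 and O4, and find them in the reaction as drawn: `C1CO[B:2]([CH2:1][C:5]#[C:3]C2CC2)O1.FC(F)[CH:9]=[O:4]>>FC(F)[C@H:9]([C:3](C1CC1)=[C:5]=[CH2:1])[O:4][B:2]1OCCO1`. The step drawn here, read from left to right, is a propargylboration of an aldehyde, in which the far end of the triple bond takes the carbonyl carbon over a ring of six. Partner A is `[C:5](#[C:3]C1CC1)[CH2:1][B:2]1OCCO1`, which bears C1, B2, C3 and C5, and partner B is `[O:4]=[CH:9]C(F)F`, which bears O4 and C9.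

Partner A carries a five-membered ring of one boron, two oxygens and two carbons. That boron is B2, and it also holds the methylene carbon C1. C1 is joined to C5, C5 is triple-bonded to C3, and C3 carries the cyclopropyl group. In partner B, C9 carries the doubly bonded O4, a hydrogen and the difluoromethyl group.

Now compare the two sides of the drawing. Two bonds form, C3-C9 and B2-O4, and C1-B2 breaks. Along the chain, C3-C5 drops to a double bond and C5-C1 rises to a double bond, while O4-C9 drops to a single bond.

What do the three main bonds look like on the way across? The path opens with a C1-B2 distance of 1.58 Å at the reactant end of the path. The transition state has 2.27 Å for C3-C9 and 1.58 Å for B2-O4 and 1.71 Å for C1-B2 at the transition state. The product end holds a C3-C9 distance of 1.53 Å at the product end of the path and a B2-O4 distance of 1.35 Å.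

Distances alone give us no common scale for three different bonds, so we turn to bond orders. The bond orders are of Wiberg's kind, in the IAO basis and the charges are IAO charges, at B3LYP-D3(BJ)/def2-SVP. How far has each bond come? For the new bond to boron, B2-O4 has covered 58% of the way to its product bond order at the transition state. For the other two, C3-C9 has covered 25% of the way to its product bond order, and C1-B2 has covered 24% of the way to its product bond order. Comparing them, at the transition state, C3-C9 is less advanced than B2-O4, and at the transition state, B2-O4 is further along than C1-B2. Where does this place the transition state between the two ends? On average the three forming and breaking bonds stand at 36% of their change in bond order at the transition state, and the saddle point is early.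

Which partner gives electrons as the ring closes? Partner B has given up 0.05 e of charge at the transition state, and partner A has taken up 0.05 e of charge at the transition state.

Energies come next. The setting, unless another is named: free energy (harmonic, 1 M), PBE0-D3(BJ)/def2-TZVP//B3LYP-D3(BJ)/def2-SVP, the gas phase, with a barrier measured from the complex of the two partners. What does it cost to bend each partner into its shape at the transition state? The electronic distortion energy of partner A at B3LYP-D3(BJ)/def2-SVP in the gas phase, 31.8 kcal/mol, is larger than that of partner B, 9.8 kcal/mol. Against that cost stands an electronic interaction energy of -45.7 kcal/mol between the two distorted partners at the transition state at B3LYP-D3(BJ)/def2-SVP in the gas phase.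

How high is the barrier, then? The calculation gives a barrier of 12.0 kcal/mol above the complex of the two partners, in free energy (harmonic, 1 M) at PBE0-D3(BJ)/def2-TZVP//B3LYP-D3(BJ)/def2-SVP in the gas phase. And where does the step end? It closes with a reaction energy that comes to -33.2 kcal/mol between the minima at the two ends of the path, in free energy (harmonic, 1 M) at PBE0-D3(BJ)/def2-TZVP//B3LYP-D3(BJ)/def2-SVP in the gas phase.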